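In `N#Cc1ccc([C@H:10]2[CH:2]=[CH:8][CH2:11][CH:6]=[CH:1]2)cc1>>N#Cc1ccc(-[c:10]2[cH:2][cH:8][cH:11][cH:6][cH:1]2)cc1.[H][H]` H10-H11 has to form, and H10-C10 and C11-H11 have to break. The step drawn here, read from left to right, is a loss of dihydrogen from a cyclohexa-1,4-diene to an arene. The reactant has a six-membered carbon ring, running C10, C2, C8, C11, C6, C1, with double bonds drawn at C2-C8 and C6-C1. C10 and C11 are its two saturated carbons, and they stand opposite each other in the ring. C10 carries H10 and a benzene ring, which bears a cyano group para to that link. C11 carries H11 and a second hydrogen that has no label. The second product is a molecule of dihydrogen, made of H10 and H11. The first product is a biaryl with a new benzene ring made from the six labelled carbons: C10 bears the cyanophenyl group and no hydrogen, and C11 bears one hydrogen. C10-C2, C10-C1, C8-C11 and C11-C6, drawn single in the reactant, and C2-C8 and C6-C1, drawn double there, are now bonds of that new ring. Both barriers are electronic energies in the gas phase, counted from the reactant at its lowest located minimum, on geometries from B3LYP-D3(BJ)/def2-SVP. This step's barrier is 45.4 kcal/mol at B3LYP-D3(BJ)/def2-SVP and 45.7 kcal/mol at B3LYP-D3(BJ)/def2-TZVP: it moves by +0.3 kcal/mol. Its class, 100 steps computed alike, has a median of +0.4 kcal/mol for that change, with eight of ten from +0.2 kcal/mol to +0.6 kcal/mol: this step lies inside that span. An estimate for a next step of the class computed alike: its barrier at B3LYP-D3(BJ)/def2-SVP and the class's median on top, 0.2 kcal/mol either way, for the barrier at B3LYP-D3(BJ)/def2-TZVP; eight of ten or more of the counted steps bear that out. With nothing added this step's barriers at B3LYP-D3(BJ)/def2-SVP and at B3LYP-D3(BJ)/def2-TZVP lie 0.3 kcal/mol apart; adding the median gives 45.8 kcal/mol and leaves 0.1 kcal/mol: within the allowance. This step belongs to the 100 steps counted.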